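What has to happen to the bonds of the step `C/[C:3]([O:8][CH:2]=O)=[CH:1]\N>>C[C:3](=[O:8])[CH:1](N)[CH:2]=O`, and what barrier does this step carry? C2-C1 has to be made and C2-O8 has to be broken. A carbon-carbon bond forms, a carbon-oxygen bond breaks, a carbon-oxygen single bond becomes a double bond and a carbon-carbon double bond becomes a single bond: this pattern the step shares with the other members of its class, steps that start from one molecule, all from a public data set, all recomputed at one level. The sorting looks at the changing bonds and at which of them share an atom, at nothing beyond in the molecule; the members hold up to 10 non-hydrogen atoms. The reactant is the formate ester of an enol, a single molecule with an alkene at one end and a formyl group at the other. Its ester oxygen O8 links two carbons: C2, the formyl carbon, which carries one hydrogen and a doubly bonded oxygen, and C3, one carbon of the alkene. C3 also carries a methyl group and is doubly bonded to C1, which carries one hydrogen and an amino group. Along the chain C1, C3, O8 and C2 stand in a row, so the new bond joins the two ends of that chain. These reacting atoms form a ring of four atoms at the saddle point. The product is a keto aldehyde. Its new bond C2-C1 puts the formyl group on C1, which now bears C2, C3, the amino group and one hydrogen, and O8 is now the ketone oxygen on C3. Measured from the minimum at the reactant end of the path, the two barriers share one level, B3LYP-D3(BJ)/def2-SVP in the gas phase, which also gave geometries and harmonic frequencies; in this class one molecule passes through the saddle point. The energy that vibrations keep at absolute zero, the zero-point energy, differs between starting point and saddle point: that difference is added to the electronic barrier. For this step the calculation gives 50.9 kcal/mol in electronic energy and 48.8 kcal/mol with zero-point energy: its correction is -2.1 kcal/mol. 79 steps of the class are counted: their median correction is -2.3 kcal/mol, and four of five run from -3.1 kcal/mol to -1.4 kcal/mol; this step's correction lies inside that range. With 2.3 kcal/mol taken off, the electronic barrier met the barrier with zero-point energy within 0.9 kcal/mol in at least four of five counted steps; the same serves for a further step of the class. Checked on this step itself: 48.6 kcal/mol from the rule, 48.8 kcal/mol from the calculation, a distance of 0.2 kcal/mol, inside the margin.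

How often such an estimate holds was counted on some computed cases of the class; for further cases it may hold less often.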